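The question: for the step `C=[C:3](/[N:5]=[CH:9]/N(C)C)[O:4]C>>C=[C:3]=[N:5][CH:9](N(C)C)[O:4]C`, how high is the barrier and what do the bonds look like at the saddle point between the two structures?

The forecaster could see the two structures and the list of bonds that change, and could see no number of the calculation: no energy, no distance, no bond order. The structures can be read as drawn. On the left, C3 carries a methylene end, the methoxy oxygen O4 and N5, and N5 is doubly bonded to C9, which bears a hydrogen and the dimethylamino group. On the right, O4 sits on C9, and C3 stands in a cumulated chain between the methylene end and N5. The methyl group stays on O4 and the dimethylamino group stays on C9. The methoxy group has thus moved from one end of the three atoms C3, N5 and C9 to the other. C9-O4 forms and C3-O4 breaks, while C9-N5 drops to a single bond and C3-N5 rises to a double bond. The answer needs three things: the lengths of the two carbon-oxygen bonds, the look of the transition state, and the barrier.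

The forecaster pictured a ring of four atoms at the transition state, with O4 bridging C3 and C9. It reasoned that a shift of this kind should be costly because the orbitals of the migrating oxygen could not overlap well with both carbons at once. The forecaster argued that the dimethylamino group would feed electron density into the carbon-nitrogen double bond and would make C9 a poor acceptor for the incoming oxygen. The new bond to C9 should therefore form reluctantly. The forecaster thought that the cumulated ketenimine unit on the other side would be high in energy, and that the conjugation of the enol ether oxygen would be lost at further cost. The forecaster expected the product to lie above the reactant. The forecaster inferred a figure for the barrier from these costs. It guessed that C3-O4 would be stretched at the transition state and that C9-O4 would be slightly longer still. The forecaster judged that both partial bonds would be of comparable length, and that the transition state should be called central.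

The geometry comes next, beginning with the bond that breaks. The optimised path opens with a C3-O4 distance of 1.37 Å at the reactant end of the path. The same bond then shows a C3-O4 distance of 1.93 Å at the transition state. The forecast of 1.95 Å for C3-O4 was 0.02 Å too long, which counts as a hit. The other carbon-oxygen bond appears in the computed geometry with a C9-O4 distance of 1.85 Å. For the forming bond, the forecast of 2.05 Å for C9-O4 was 0.20 Å too long. Its path ends at a C9-O4 distance of 1.42 Å at the product end of the path. Set side by side, C9-O4 at the transition state, 1.85 Å, is shorter than C3-O4, 1.93 Å.

The next question concerns the bonds among C3, N5, C9 and O4. By bond order is meant the Wiberg bond order in the IAO basis, by charge the IAO charge, at B3LYP-D3(BJ)/def2-SVP. The two bonds to O4 stand at C9-O4 with a bond order of 0.46 at the transition state and C3-O4 with a bond order of 0.38. The two bonds to N5 come to C9-N5 with a bond order of 1.12 and C3-N5 with a bond order of 1.62. In terms of progress, C9-O4 has made 49% of its change in bond order, and C3-O4 has made 63% of its change in bond order. The two forming and breaking bonds have made 56% of their change in bond order on average, with a synchronicity of 0.87 at the transition state. The blind forecast that the transition state would be central holds: this is a central transition state. Along the path the bonds change in one stage.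

The charges on the three atoms that exchange a bond come in pairs. The calculation has O4 with a charge of -0.35 e at the reactant end of the path and O4 with a charge of -0.46 e at the transition state. The carbon that receives the oxygen has C9 with a charge of 0.12 e at the reactant end of the path and C9 with a charge of 0.24 e at the transition state. The carbon that releases it has C3 with a charge of 0.30 e at the reactant end of the path and C3 with a charge of 0.30 e at the transition state.

What remains is the energy of the step. Unless something else is named, an energy here is an electronic energy at ωB97M-V/def2-TZVP on geometries from B3LYP-D3(BJ)/def2-SVP in the gas phase, and a barrier is counted from the minimum at the reactant end of the path. Between the two ends the calculation places a reaction energy of 24.2 kcal/mol in electronic energy between the minima at the two ends of the path at ωB97M-V/def2-TZVP//B3LYP-D3(BJ)/def2-SVP in the gas phase. The last question is the height of the barrier. On the geometries optimised at B3LYP-D3(BJ)/def2-SVP, the saddle point's and those of the minima on both sides, the barrier in electronic energy above the minimum at the reactant end of the path in the gas phase comes to 62.3 kcal/mol at B3LYP-D3(BJ)/def2-SVP, 65.3 kcal/mol at M06-2X/def2-TZVP and 61.1 kcal/mol at ωB97M-V/def2-TZVP. The blind forecast of 39.0 kcal/mol for the barrier in electronic energy above the minimum at the reactant end of the path at ωB97M-V/def2-TZVP//B3LYP-D3(BJ)/def2-SVP in the gas phase was 22.1 kcal/mol too low.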